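In `[C-:8]#[N+:7][c:6]1ccc(-c2ccc(C#N)cc2)cc1` the ring carbon C6 carries N7, and N7 carries C8 at the end of a triple bond, with a formal plus charge on N7 and a formal minus charge on C8. Two ring carbons flank C6, and the ring carbon across from C6 is joined by a single bond to a second benzene ring, which bears a cyano group. In `N#Cc1ccc(-c2cc[c:6]([C:8]#[N:7])cc2)cc1` C8 stands on C6, N7 is the terminal atom, and the formal charges are gone. C6-C8 forms and C6-N7 breaks. The step drawn here, read from left to right, is a rearrangement of an isocyanide to a nitrile.

The saddle point and the minima on both sides were optimised at B3LYP-D3(BJ)/def2-SVP, and every other level here is a single point on those geometries. What has to be known? How high is this saddle point above the reactant, and how much of that height depends on the level named beside it? Barriers are counted from the reactant at its lowest located minimum; unless something else is named they are given in electronic energy, in the gas phase, at B3LYP-D3(BJ)/def2-SVP.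

The test begins with a single point on the same geometries. Going from B3LYP-D3(BJ)/def2-SVP to B3LYP/def2-SVP//B3LYP-D3(BJ)/def2-SVP, in electronic energy in the gas phase, moves the barrier, counted from the reactant at its lowest located minimum, by 0.2 kcal/mol, which counts as about the same. A change of basis set alone comes next. Going from B3LYP-D3(BJ)/def2-SVP to B3LYP-D3(BJ)/6-31G(d)//B3LYP-D3(BJ)/def2-SVP, in electronic energy in the gas phase, lowers the barrier, counted from the reactant at its lowest located minimum, by 3.1 kcal/mol. Three other functionals remain, each with its own basis set. Going from B3LYP-D3(BJ)/def2-SVP to M06-2X/6-311+G(d,p)//B3LYP-D3(BJ)/def2-SVP, in electronic energy in the gas phase, lowers the barrier, counted from the reactant at its lowest located minimum, by 4.7 kcal/mol. The next test is this one: going from B3LYP-D3(BJ)/def2-SVP to PBE0-D3(BJ)/def2-TZVP//B3LYP-D3(BJ)/def2-SVP, in electronic energy in the gas phase, lowers the barrier, counted from the reactant at its lowest located minimum, by 4.2 kcal/mol. The last of the three stands here: going from B3LYP-D3(BJ)/def2-SVP to ωB97X-D/def2-TZVP//B3LYP-D3(BJ)/def2-SVP, in electronic energy in the gas phase, lowers the barrier, counted from the reactant at its lowest located minimum, by 3.1 kcal/mol.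

Those are the shifts; what are the barriers themselves? The barrier in electronic energy above the reactant at its lowest located minimum in the gas phase, always with the saddle point and the minima on both sides as optimised at B3LYP-D3(BJ)/def2-SVP, comes to 42.1 kcal/mol at B3LYP-D3(BJ)/def2-SVP, 41.8 kcal/mol at B3LYP/def2-SVP, 38.9 kcal/mol at B3LYP-D3(BJ)/6-31G(d), 37.4 kcal/mol at M06-2X/6-311+G(d,p), 37.8 kcal/mol at PBE0-D3(BJ)/def2-TZVP and 38.9 kcal/mol at ωB97X-D/def2-TZVP.

What of the energy between the two ends of the step? The geometry's own level gives a reaction energy of -19.2 kcal/mol in electronic energy between the separate, relaxed molecules of the two sides at B3LYP-D3(BJ)/def2-SVP in the gas phase. The first single point gives a reaction energy of -19.4 kcal/mol in electronic energy between the separate, relaxed molecules of the two sides at B3LYP/def2-SVP//B3LYP-D3(BJ)/def2-SVP in the gas phase. With the change of basis set alone, the calculation has a reaction energy of -21.2 kcal/mol in electronic energy between the separate, relaxed molecules of the two sides at B3LYP-D3(BJ)/6-31G(d)//B3LYP-D3(BJ)/def2-SVP in the gas phase. Then comes a reaction energy of -19.6 kcal/mol in electronic energy between the separate, relaxed molecules of the two sides at M06-2X/6-311+G(d,p)//B3LYP-D3(BJ)/def2-SVP in the gas phase. The next entry is a reaction energy of -21.1 kcal/mol in electronic energy between the separate, relaxed molecules of the two sides at PBE0-D3(BJ)/def2-TZVP//B3LYP-D3(BJ)/def2-SVP in the gas phase. The series closes with a reaction energy of -20.2 kcal/mol in electronic energy between the separate, relaxed molecules of the two sides at ωB97X-D/def2-TZVP//B3LYP-D3(BJ)/def2-SVP in the gas phase.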